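Question: how far apart do the barriers of the step `C[N:7](C(N)O)[O:6][CH2:1]C>>C[N+:7](C(N)O)([O-:6])[CH2:1]C` lie in two kinds of calculation, where does this step stand in its class, and what allowance does a next step of the class need? The steps of one class all share one pattern of changing bonds between the same elements; in this step a carbon-nitrogen bond forms and a carbon-oxygen bond breaks; the members are steps that start from one molecule, taken from two public data sets and computed anew. In the steps of one class the same bonds change and the same ones share an atom; the members have at most 10 non-hydrogen atoms.

The nitrogen N7 of the reactant `C[CH2:1][O:6][N:7](C)C(N)O` carries three groups: a methyl group, the oxygen O6, and a carbon that bears an amino group, a hydroxyl group and one hydrogen. O6 joins N7 to the methylene carbon C1, and C1 carries a methyl group, giving an ethoxy group on nitrogen. The reactant is an ethyl ether of a hydroxylamine, open-chain and without formal charges. The reacting atoms form the chain C1, O6, N7. C1-O6 breaks and C1-N7 forms in the same step, and the ethyl group passes from oxygen to the neighbouring nitrogen. In the product `C[CH2:1][N+:7](C)([O-:6])C(N)O`, an amine oxide, C1 bears nitrogen in place of oxygen, N7 carries a formal positive charge, and O6 carries a formal negative charge.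

Both barriers are electronic energies in the gas phase, counted from the minimum at the reactant end of the path, on geometries from B3LYP-D3(BJ)/def2-SVP. This step's barrier reads 73.6 kcal/mol at B3LYP-D3(BJ)/def2-SVP and 73.3 kcal/mol at ωB97M-V/def2-TZVP, a move by -0.3 kcal/mol. For that change the class's median is -0.6 kcal/mol over 120 steps computed alike; eight of ten lie between -2.1 kcal/mol and +3.6 kcal/mol; this step lies inside that span. A median move of -0.6 kcal/mol is less than the scatter around it: the allowance counts for more than the median; what carries over to a next step computed alike is the barrier at B3LYP-D3(BJ)/def2-SVP plus the class's median, with an allowance of 4.2 kcal/mol, as an estimate of the barrier at ωB97M-V/def2-TZVP: the sum lay that near in eight of ten or more of the steps counted. With nothing added this step's barriers at B3LYP-D3(BJ)/def2-SVP and at ωB97M-V/def2-TZVP lie 0.3 kcal/mol apart; adding the median gives 73.0 kcal/mol and leaves 0.3 kcal/mol: within the allowance. The 120 steps counted include this step.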